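`C[Si](C)(C)C[n:1]1[n:5][c:3](C)[o:4][c:9]1=O>>C[Si](C)(C)C[N-:1][N+:5]#[C:3]C.O=[C:9]=[O:4]`

`C[c:3]1[n:5][n:1](Cc2ccccc2)[c:9](=O)[o:4]1>>C[C:3]#[N+:5][N-:1]Cc1ccccc1.O=[C:9]=[O:4]`

Each of the two reactions drawn here, read from left to right, is a loss of carbon dioxide from a 1,3,4-oxadiazol-2(3H)-one to a nitrile imine.

The single change between the two structures is the group on N1. In the (trimethylsilyl)methyl member, N1 carries a methylene carbon bonded to a silicon atom with three methyl groups; in the benzyl member, N1 carries a methylene carbon bonded to a phenyl ring. Each reactant is otherwise the same five-membered ring, made up of N1, N5, C3, O4 and C9. C3 bears a methyl group, C9 bears a carbonyl oxygen outside the ring, and N5 is joined to C3 by a double bond. In both reactions C3-O4 and N1-C9 break, and no new bond forms between any two atoms. The ring opens at these two places and gives two molecules. C9 departs with O4 and its carbonyl oxygen as carbon dioxide, in which C9-O4 rises to a double bond. The other fragment holds the chain of C3, N5 and N1: C3-N5 is drawn as a triple bond, N5 carries a formal positive charge and N1 a formal negative charge. The changed group sits directly on N1, an atom that loses a bond in the reaction, and it stays attached to N1 in the product, the nitrile imine.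

Both kinds of energy are asked on one set of geometries, optimised at B3LYP-D3(BJ)/def2-SVP, with the harmonic frequencies from there; at 1.0 kcal/mol or less a gap counts as too close to call; every barrier below is computed at B3LYP-D3(BJ)/def2-SVP in the gas phase; for either member a barrier is the height above the reactant at its lowest located minimum; 298.15 K and 1 atm, ideal gas, are the conditions of the free energies.

For the (trimethylsilyl)methyl member the barrier in electronic energy is 55.0 kcal/mol, for the benzyl member it is 53.3 kcal/mol, a gap of 1.7 kcal/mol with the benzyl member as the lower.

The barriers in free energy are 50.6 kcal/mol for the (trimethylsilyl)methyl member and 49.2 kcal/mol for the benzyl member; the benzyl member's is the lower by 1.4 kcal/mol.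

Going from electronic energy to free energy, the barrier of the (trimethylsilyl)methyl member moves by -4.4 kcal/mol, that of the benzyl member by -4.1 kcal/mol; with its sign, as the benzyl member's barrier less the (trimethylsilyl)methyl member's, the gap reads -1.7 kcal/mol and then -1.4 kcal/mol: a move of 0.3 kcal/mol.

Across 86 counted pairs of 41 reactions in this class, a single barrier moves by a median of 5.6 kcal/mol, the gap of a pair by a median of 0.5 kcal/mol, signs left aside; eight of ten gaps keep within 1.2 kcal/mol; of the 29 pairs whose gap is called in electronic energy, the order is kept in free energy by 28, turned round by none and too close to call for 1; this pair is among those counted.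

With a further pair of the class in view, the gap in electronic energy stands for the gap in free energy, give or take 1.2 kcal/mol in eight cases of ten; against a gap's 0.5 kcal/mol, a barrier's own median move is 5.6 kcal/mol: twice as much or more; none of these numbers says how accurate the harmonic treatment is.

With 0.3 kcal/mol, the move of this pair's gap lies within the 1.2 kcal/mol that eight of ten keep; the pair's order holds: the benzyl member has the lower barrier in electronic energy and in free energy.

How often such an estimate holds was counted on some computed cases of the class; for further cases it may hold less often.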